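`C[C:8](=[CH2:2])[CH2:6][S@@:1](C)=[N:7]C(=O)c1cccc(F)c1`

Sulfur S1 carries three groups as drawn: a methyl group, the nitrogen N7 through a double bond, and the methylene carbon C6. N7 in turn bears a benzoyl group whose ring has a fluorine meta to the carbonyl. C6 is joined to C8, and C8 holds a methyl group and a double bond to the methylene end C2. The atoms N7, S1, C6, C8 and C2 make up an open chain, with N7 and C2 at its two ends. Drawn out, the change is `C[C:8](=[CH2:2])[CH2:6][S@@:1](C)=[N:7]C(=O)c1cccc(F)c1>>C[C:8]([CH2:2][N:7](C(=O)c1cccc(F)c1)[S:1]C)=[CH2:6]`.

The step drawn here, read from left to right, is a [2,3] rearrangement of an allyl sulfilimine to an N-allyl sulfenamide.

Reading the two sides, C2-N7 forms and C6-S1 breaks. C8-C6 rises to a double bond, and C2-C8 and S1-N7 each drop to a single bond. On the right, N7 holds the acyl group, the sulfur S1 and C2.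

From the structures one would expect a cyclic transition state over S1, N7, C2, C8 and C6, reached in a single concerted stage. The forecaster pictured the sulfur-nitrogen link as ylide-like, with lone-pair density on N7 and partial positive charge on S1. It reasoned that the acyl group would draw the nitrogen lone pair into the carbonyl and raise the barrier. The forecaster argued that the step should still be clearly downhill, since it would gain a full amide and a strong carbon-nitrogen bond for a weak carbon-sulfur bond. The barrier should then be moderate. The forecaster expected C6-S1 to run ahead of C2-N7, since that bond would be long and weak and would be loosened by the charge on sulfur. It reasoned that an exothermic step should pass through an early transition state.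

For the energies, the setting, unless another is named: electronic energy, B3LYP-D3(BJ)/def2-SVP, the gas phase, with a barrier measured from the minimum at the reactant end of the path. For the bonds, the bond orders are of Wiberg's kind, in the IAO basis and the charges are IAO charges.

Look at the atoms N7 and C2, and at the bond C6-S1: 2% into the stretch of the path in which the bonds change, the electronic energy at B3LYP-D3(BJ)/def2-SVP in the gas phase stands at 6.5 kcal/mol above the minimum at the reactant end of the path; C2-N7 is 2.82 Å long (bond order 0.04), C6-S1 is 1.98 Å long (0.76).

Where does the transition state lie? The transition state lies at 51% of the stretch of the path in which the bonds change. The blind forecast that the transition state would be early does not hold: judged by how far the bond changes have come at the transition state, 47% on average (under 40% early, over 60% late), the transition state is central; the per cent of the stretch says where it lies on the way, which is another measure.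

How high is the climb? The calculation gives a barrier that comes to 25.6 kcal/mol above the minimum at the reactant end of the path, in electronic energy at ωB97M-V/def2-TZVP//B3LYP-D3(BJ)/def2-SVP in the gas phase. Right beside it stands a barrier that comes to 15.0 kcal/mol above the minimum at the reactant end of the path, in electronic energy at B3LYP-D3(BJ)/def2-SVP in the gas phase. The blind forecast of 22.0 kcal/mol for the barrier in electronic energy above the minimum at the reactant end of the path at B3LYP-D3(BJ)/def2-SVP in the gas phase turned out 7.0 kcal/mol too high.

Do the two bonds change together or one after the other? The blind forecast that C6-S1 would change before C2-N7 along the path holds: along the path C2-N7 lags behind C6-S1. In figures, C6-S1 is half changed at 38% of the stretch of the path in which the bonds change, and C2-N7 is half changed at 66% of that stretch.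

In how many stages does the path run? The blind forecast that the path would run in one stage holds: the path has a single stage.

Then C2-N7 and C6-S1 come up once more: 75% into the stretch of the path in which the bonds change, the electronic energy at B3LYP-D3(BJ)/def2-SVP in the gas phase stands at 10.6 kcal/mol above the minimum at the reactant end of the path; C2-N7 is 1.89 Å long (bond order 0.64), C6-S1 is 2.75 Å long (0.11).

From the point at 75% of that stretch the energy has 29.6 kcal/mol yet to fall to the minimum at the product end of the path. The step comes with a reaction energy of -19.0 kcal/mol between the minima at the two ends of the path, in electronic energy at B3LYP-D3(BJ)/def2-SVP in the gas phase. The def2-SVP basis is too small for the bonds of oxidised sulfur. This step's reaction energy is better taken from ωB97M-V/def2-TZVP, which on the same geometries gives -13.1 kcal/mol.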